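In `C[C:9](C(N)=O)=[O:8].C[CH2:4][CH2:6][OH:3]>>[O:3]=[CH2:6].C[C:9](C(N)=O)([OH:8])[CH2:4]C`, the bonds C4-C9 and H3-O8 have to be made and the bonds C6-C4 and O3-H3 have to be broken. C6-O3 rises to a double bond and C9-O8 drops to a single bond. Read from the structures, the alcohol `C[CH2:4][CH2:6][OH:3]` hands H3 from O3 to the ketone oxygen O8 of `C[C:9](=[O:8])C(N)=O`, and its ethyl fragment, carried by C4, passes from C6 to the ketone carbon C9. What remains of the alcohol, C6 with its two hydrogens and O3, leaves as `C=O`; the other product is the tertiary alcohol `CCC(C)(O)C(N)=O`, which keeps the amide group.

At the saddle point the reacting atoms form a ring of six atoms: H3, O3, C6, C4, C9 and O8. That saddle point and the minima on both sides were optimised at B3LYP-D3(BJ)/def2-SVP in the gas phase; every other level named below is a single point on those geometries. How high is the barrier of this step at each level? How far apart are the numbers from one level to the next? What reaction energy goes with each level?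

What follows is electronic energy at B3LYP-D3(BJ)/def2-SVP in the gas phase wherever nothing else is named, with each barrier counted from the separated molecules. The reference figure for this saddle point is a barrier of 59.9 kcal/mol in electronic energy above the separated molecules at B3LYP-D3(BJ)/def2-SVP in the gas phase. The single point that shares the basis set and omits the dispersion term yields a barrier of 69.4 kcal/mol in electronic energy above the separated molecules at B3LYP/def2-SVP//B3LYP-D3(BJ)/def2-SVP in the gas phase. Two other single points bring a different functional each and a different basis set. With the first of these comes a barrier of 67.6 kcal/mol in electronic energy above the separated molecules at M06-2X/def2-TZVP//B3LYP-D3(BJ)/def2-SVP in the gas phase. With the second comes a barrier of 69.8 kcal/mol in electronic energy above the separated molecules at ωB97M-V/def2-TZVP//B3LYP-D3(BJ)/def2-SVP in the gas phase.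

Now the reaction energies. For the overall step, the reference figure is a reaction energy of 7.5 kcal/mol in electronic energy between the separate, relaxed molecules of the two sides at B3LYP-D3(BJ)/def2-SVP in the gas phase. The single point that omits the dispersion term yields a reaction energy of 10.4 kcal/mol in electronic energy between the separate, relaxed molecules of the two sides at B3LYP/def2-SVP//B3LYP-D3(BJ)/def2-SVP in the gas phase. The remaining two single points yield a reaction energy of 6.7 kcal/mol in electronic energy between the separate, relaxed molecules of the two sides at M06-2X/def2-TZVP//B3LYP-D3(BJ)/def2-SVP in the gas phase, and a reaction energy of 6.4 kcal/mol in electronic energy between the separate, relaxed molecules of the two sides at ωB97M-V/def2-TZVP//B3LYP-D3(BJ)/def2-SVP in the gas phase.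

What part does the dispersion term play at this one saddle point? In the calculation, at B3LYP-D3(BJ)/def2-SVP, in electronic energy, the D3(BJ) dispersion term lowers the barrier, counted from the separated molecules, by 9.5 kcal/mol. How far does the barrier shift against the geometry's own level at the other two single points? For the first of them, going from B3LYP-D3(BJ)/def2-SVP to M06-2X/def2-TZVP//B3LYP-D3(BJ)/def2-SVP, in electronic energy in the gas phase, raises the barrier, counted from the separated molecules, by 7.7 kcal/mol. For the second, going from B3LYP-D3(BJ)/def2-SVP to ωB97M-V/def2-TZVP//B3LYP-D3(BJ)/def2-SVP, in electronic energy in the gas phase, raises the barrier, counted from the separated molecules, by 9.9 kcal/mol.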